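`C[SiH2:7][CH2:5]/[CH:4]=[CH:8]/c1ccc(F)cc1>>C[SiH2:7][C@H:8](c1ccc(F)cc1)[CH:4]=[CH2:5]`

`C[SiH2:7][CH2:5]/[CH:4]=[CH:8]/C#N>>C[SiH2:7][C@H:8](C#N)[CH:4]=[CH2:5]`

The two reactions shown share their class: either one, taken from left to right as drawn, is a 1,3-silyl shift of an allylsilane.

The single change between the two structures is the group on C8: a 4-fluorophenyl ring in the 4-fluorophenyl member, a cyano group in the cyano member. On the left-hand side of each reaction stands an open-chain allylsilane. Its silicon, Si7, carries a methyl group and two hydrogens and is bonded to the methylene carbon C5; C5 is bonded to C4, and C4 and C8 share a trans double bond. On the right-hand side stands an isomer with the same atoms joined differently: Si7 sits on C8, and C4 and C5 make up a terminal vinyl group on that same carbon. In both members Si7-C8 forms and Si7-C5 breaks, while C5-C4 rises to a double bond and C4-C8 drops to a single bond. The changed group stands directly on an atom whose bonds change, on both sides. On the left-hand side it is at the alkene end, two bonds from C5. On the right-hand side C8 bears that group, Si7, the vinyl group and one hydrogen, which puts the group one bond from Si7.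

Lower means more negative or less positive, and a lower member is named only where the two differ by more than 1.0 kcal/mol; reactants and products keep the structures optimised at B3LYP-D3(BJ)/def2-SVP, at whichever level their energy is computed; neither the kind of energy nor the medium changes: each number is an electronic reaction energy in the gas phase; one definition serves both members: right-hand side less left-hand side, taken between the reactant and the product, each at its lowest located minimum.

At M06-2X/def2-TZVP, 4.9 kcal/mol is computed as the reaction energy of the 4-fluorophenyl member, 3.2 kcal/mol as that of the cyano member; the two differ by 1.7 kcal/mol, with the cyano member the lower.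

The 4-fluorophenyl member's reaction energy at ωB97M-V/def2-TZVP amounts to 4.2 kcal/mol, the cyano member's to 3.1 kcal/mol: the cyano member is lower in reaction energy by 1.1 kcal/mol.

Subtracting the 4-fluorophenyl member's reaction energy from the cyano member's gives the energy of a formal exchange: the cyano member's reaction forwards, the 4-fluorophenyl member's backwards.

The 4-fluorophenyl member's reaction energy shifts by -0.7 kcal/mol between M06-2X/def2-TZVP and ωB97M-V/def2-TZVP; the cyano member's shifts by -0.1 kcal/mol; with its sign, the difference is -1.7 kcal/mol before and -1.1 kcal/mol after the change, 0.6 kcal/mol apart.

The count for this class covers 245 pairs built from 186 reactions: by size, reaction energies shift by 0.5 kcal/mol in the median and differences change by 0.2 kcal/mol; eight in ten differences change by no more than 0.6 kcal/mol; of 123 pairs with a lower member at M06-2X/def2-TZVP, that member is still the lower at ωB97M-V/def2-TZVP in 99, the other one in none, and the call is too close in 24; this pair is part of that count.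

On a further pair from this class, the difference at M06-2X/def2-TZVP serves as the estimate at ωB97M-V/def2-TZVP, to within 0.6 kcal/mol eight times out of ten; in 99 of the 123 ranked pairs the lower member stays the same; for a single reaction energy the median shift is 0.5 kcal/mol, two times the difference's 0.2 kcal/mol or more; the 0.6 kcal/mol reflects how the differences scatter, not how accurate either level is.

The rule, applied to this pair, misses by 0.6 kcal/mol, within the 0.6 kcal/mol allowed; the cyano member stays the lower member, at M06-2X/def2-TZVP and at ωB97M-V/def2-TZVP.

How often such an estimate holds was counted on some computed cases of the class; for further cases it may hold less often.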